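Which bonds have to be made and broken in `C[C:10]1=[C:8](C(F)F)[CH2:11][CH:9]=[CH:7][CH2:5]1>>C[c:10]1[c:8](C(F)F)[cH:11][cH:9][cH:7][cH:5]1.[H][H]`? As drawn, from left to right, this step is a loss of dihydrogen from a cyclohexa-1,4-diene to an arene.

One bond forms, H11-H5, and two bonds break, H11-C11 and C5-H5.

What is the reactant? The molecule `C[C:10]1=[C:8](C(F)F)[CH2:11][CH:9]=[CH:7][CH2:5]1` is a six-membered carbon ring with two drawn double bonds, C8-C10 and C7-C9. The ring carbons C11 and C5 stand between these double bonds.

What sits at the reacting atoms? C11 and C5 are methylene carbons, and each bears two hydrogens: H11 is one of the pair on C11, H5 one of the pair on C5. C11 is bonded to C8, which carries the difluoromethyl group, and to C9, which bears one hydrogen. C5 is bonded to C10, which carries the methyl group, and to C7, which bears one hydrogen.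

What is new in the product? The molecule `C[c:10]1[cH:5][cH:7][cH:9][cH:11][c:8]1C(F)F` has an arene ring. C11-C8, C11-C9, C10-C5 and C5-C7 gain double-bond character. C11 and C5 now each bear one hydrogen, and H11 and H5 leave as dihydrogen, `[H][H]`.

Electronic energies in the gas phase, barriers from the reactant at its lowest located minimum; both levels on geometries from B3LYP-D3(BJ)/def2-SVP. This step's barrier reads 51.8 kcal/mol at M06-2X/def2-TZVP and 51.0 kcal/mol at ωB97M-V/def2-TZVP, a move by -0.8 kcal/mol. Over 100 steps of the class, computed alike, that change has a median of -0.8 kcal/mol; its middle eight tenths run from -1.0 kcal/mol to -0.4 kcal/mol: this step lies inside that span. What carries over to a next step computed alike is the barrier at M06-2X/def2-TZVP plus the class's median, with an allowance of 0.4 kcal/mol, as an estimate of the barrier at ωB97M-V/def2-TZVP: of the steps counted, eight of ten or more bear that out. If nothing is added, this step's barrier at M06-2X/def2-TZVP is 0.8 kcal/mol off the one at ωB97M-V/def2-TZVP; once the median is added the distance is 0.0 kcal/mol (the sum: 51.0 kcal/mol): within the allowance. This step is itself among the 100 steps counted.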